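In `Fc1cccc([C:1]([CH2:5][O:6][CH:3]=[CH2:2])=[CH2:9])c1` the carbon C1 bears three things: the fluorophenyl ring, the terminal methylene C9 through a double bond, and the methylene C5. C5 is bonded to the oxygen O6, and O6 carries a vinyl group made of C3 and the terminal methylene C2. The fluorine sits on the ring, away from every reacting atom.

Which bonds must change to reach `Fc1cccc([C:1](=[CH2:5])[CH2:9][CH2:2][CH:3]=[O:6])c1`? The two methylene ends meet, and C2-C9 forms. The ether link O6-C5 breaks. C3-O6 rises to a double bond, which gives the aldehyde group, and C5-C1 rises to a double bond as well. C2-C3 drops to a single bond, and C1-C9 drops to a single bond. The aryl-bearing carbon C1 thus keeps an alkene, now toward C5.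

What shape does the saddle point take? The reacting atoms form a ring of six atoms there, and the calculation finds it as a boat.

How is the climb to this saddle point counted? For all that comes next, the level is B3LYP-D3(BJ)/def2-SVP in the gas phase and the energies are given in electronic energy, unless something else is named; a barrier is counted from the reactant at its lowest located minimum. The saddle point and the minima on both sides were optimised at this level, and the other levels are single points on those structures.

What does going to another level do to the computed barrier? Taking the two other levels one by one, in electronic energy in the gas phase, the change from B3LYP-D3(BJ)/def2-SVP to M06-2X/def2-TZVP//B3LYP-D3(BJ)/def2-SVP raises the barrier, counted from the reactant at its lowest located minimum, by 6.6 kcal/mol.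

And the remaining one? Here, in electronic energy in the gas phase, the change from B3LYP-D3(BJ)/def2-SVP to ωB97M-V/def2-TZVP//B3LYP-D3(BJ)/def2-SVP raises the barrier, counted from the reactant at its lowest located minimum, by 5.3 kcal/mol.

How high, then, is the barrier at each level? In the same order, the barrier in electronic energy above the reactant at its lowest located minimum in the gas phase, always with the saddle point and the minima on both sides as optimised at B3LYP-D3(BJ)/def2-SVP, comes to 29.3 kcal/mol at B3LYP-D3(BJ)/def2-SVP, 35.8 kcal/mol at M06-2X/def2-TZVP and 34.6 kcal/mol at ωB97M-V/def2-TZVP.

What of the energy of the aldehyde relative to the vinyl ether? The geometry's own level yields a -17.8 kcal/mol reaction energy in electronic energy between the separate, relaxed molecules of the two sides at B3LYP-D3(BJ)/def2-SVP in the gas phase. Next comes a -16.1 kcal/mol reaction energy in electronic energy between the separate, relaxed molecules of the two sides at M06-2X/def2-TZVP//B3LYP-D3(BJ)/def2-SVP in the gas phase. The list closes with a -18.7 kcal/mol reaction energy in electronic energy between the separate, relaxed molecules of the two sides at ωB97M-V/def2-TZVP//B3LYP-D3(BJ)/def2-SVP in the gas phase.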